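Two bonds are in play in `C[S-:6].CC(C)[N+:2](C)(C)[CH3:3]>>C[S:6][CH3:3].CC(C)[N:2](C)C`: S6-C3 forms and C3-N2 breaks. On the left, S6 carries the negative charge and one methyl group. N2 carries the positive charge, an isopropyl group and three methyl groups, and C3 is the carbon of one of those three. On the right, both products are neutral: S6 holds two methyl groups, and N2 keeps the isopropyl group and two methyl groups. The step drawn here, read from left to right, is a bimolecular nucleophilic substitution at an onium salt by an anion.

Anyone planning this reaction asks how high the climb is from the complex of the two ions to the saddle point. But one saddle point can be quoted as several numbers, all correct. Which kinds of energy does the calculation offer, how far apart do they lie, and where does the step end?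

For the figures that come, the level is ωB97M-V/def2-TZVP//B3LYP-D3(BJ)/ma-def2-SVP (with p functions on hydrogen) in a conductor-like polarizable continuum model of acetonitrile, the energies are given in electronic energy and a barrier is counted from the complex of the two partners, unless something else is named; the geometries were optimised in that medium too. The starting figure for this step is a barrier of 27.5 kcal/mol above the complex of the two partners, in electronic energy at ωB97M-V/def2-TZVP//B3LYP-D3(BJ)/ma-def2-SVP (with p functions on hydrogen) in a conductor-like polarizable continuum model of acetonitrile.

What does zero-point energy do to that figure? The saddle point then stands at a barrier of 24.7 kcal/mol above the complex of the two partners, in electronic energy with zero-point energy at ωB97M-V/def2-TZVP//B3LYP-D3(BJ)/ma-def2-SVP (with p functions on hydrogen) in a conductor-like polarizable continuum model of acetonitrile. And what about enthalpy? Here the step carries a barrier of 24.9 kcal/mol above the complex of the two partners, in enthalpy at ωB97M-V/def2-TZVP//B3LYP-D3(BJ)/ma-def2-SVP (with p functions on hydrogen) in a conductor-like polarizable continuum model of acetonitrile. Where does free energy put it? The step comes out with a barrier of 24.7 kcal/mol above the complex of the two partners, in free energy (harmonic, 1 atm) at ωB97M-V/def2-TZVP//B3LYP-D3(BJ)/ma-def2-SVP (with p functions on hydrogen) in a conductor-like polarizable continuum model of acetonitrile. A further figure comes from the calculation behind the geometries. Going from electronic energy to free energy (harmonic, 1 atm) at B3LYP-D3(BJ)/ma-def2-SVP (with p functions on hydrogen) in a conductor-like polarizable continuum model of acetonitrile lowers the barrier, counted from the complex of the two partners, by 2.8 kcal/mol.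

The soft vibrations can be handled another way. The treatment of low modes after Grimme gives each vibration an entropy between that of a harmonic oscillator and that of a free rotor, closer to the rotor the softer the vibration, while zero-point energy and enthalpy stay harmonic. Handled this way, the step shows a barrier of 24.6 kcal/mol above the complex of the two partners, in free energy (low modes after Grimme, 1 atm) at ωB97M-V/def2-TZVP//B3LYP-D3(BJ)/ma-def2-SVP (with p functions on hydrogen) in a conductor-like polarizable continuum model of acetonitrile.

That leaves the standard state, which matters to anyone who thinks in concentrations. With the harmonic treatment, the change brings a barrier of 24.7 kcal/mol above the complex of the two partners, in free energy (harmonic, 1 M) at ωB97M-V/def2-TZVP//B3LYP-D3(BJ)/ma-def2-SVP (with p functions on hydrogen) in a conductor-like polarizable continuum model of acetonitrile. With the low modes treated as above, the step has a barrier of 24.6 kcal/mol above the complex of the two partners, in free energy (low modes after Grimme, 1 M) at ωB97M-V/def2-TZVP//B3LYP-D3(BJ)/ma-def2-SVP (with p functions on hydrogen) in a conductor-like polarizable continuum model of acetonitrile.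

Where does the step lead once the sulfur has taken the methyl group? The geometry calculation finds a reaction energy that comes to -7.6 kcal/mol between the minima at the two ends of the path, in electronic energy at B3LYP-D3(BJ)/ma-def2-SVP (with p functions on hydrogen) in a conductor-like polarizable continuum model of acetonitrile. The energy calculation has a reaction energy that comes to -12.1 kcal/mol between the minima at the two ends of the path, in electronic energy at ωB97M-V/def2-TZVP//B3LYP-D3(BJ)/ma-def2-SVP (with p functions on hydrogen) in a conductor-like polarizable continuum model of acetonitrile.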